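`COCC[CH2:3][N+:7]#[C-:1]`

Student: How does C3 get from N7 over to C1 in `[C-:1]#[N+:7][CH2:3]CCOC`, and how high is the climb on the way?

Tutor: Let us start with the bonds. C3-C1 has to form and C3-N7 has to break: one bond made, one bond lost. Here is the reaction with its labels: `COCC[CH2:3][N+:7]#[C-:1]>>COCC[CH2:3][C:1]#[N:7]`. As drawn, from left to right, this step is a rearrangement of an isocyanide to a nitrile.

Take your time with the two labelled drawings, `COCC[CH2:3][N+:7]#[C-:1]` on the left and `COCC[CH2:3][C:1]#[N:7]` on the right. Read the left side slowly. C3 is the end carbon of a chain of three methylene groups, and the other end of that chain carries a methoxy group. C3 is joined to N7. N7 carries a formal positive charge and is tied by a triple bond to C1, which carries a formal negative charge. C1 is the terminal atom, with nothing else bonded to it. Now read the right side. C3 is joined to C1, C1 is tied by a triple bond to N7, and N7 is the terminal atom. Neither of the two carries a formal charge there. Count the atoms as well: the same atoms stand on both sides, nothing enters and nothing leaves. The chain and the methoxy group are drawn alike on both sides, and C1 and N7 stay bonded to each other by a triple bond. C3 simply changes its partner within that pair.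

The drawings leave several things open. Where along the path does the transition state lie? How high is the barrier? Do C3-C1 and C3-N7 change together or one after the other? How many stages does the path have?

For these we need the calculation. The level is B3LYP-D3(BJ)/def2-SVP in the gas phase and the energies are given in electronic energy, unless something else is named; a barrier is counted from the minimum at the reactant end of the path. By bond order is meant the Wiberg bond order in the IAO basis, by charge the IAO charge.

I will walk you along the path from the reactant end towards the product end, with two stops. Keep your eye on C3 and its two contacts, to C1 and to N7. 51% into the stretch of the path in which the bonds change, the electronic energy at B3LYP-D3(BJ)/def2-SVP in the gas phase stands at 42.6 kcal/mol above the minimum at the reactant end of the path; C3-C1 is 1.87 Å long (bond order 0.45), C3-N7 is 1.82 Å long (0.52).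

Where, then, does the transition state lie? The transition state comes at 57% of the stretch of the path in which the bonds change, and judged by how far the bond changes have come, the transition state is central.

How high does that saddle point stand? The calculation gives a barrier of 43.3 kcal/mol in electronic energy above the minimum at the reactant end of the path at B3LYP-D3(BJ)/def2-SVP in the gas phase. Beside it stands a barrier of 37.8 kcal/mol in electronic energy above the minimum at the reactant end of the path at ωB97M-V/def2-TZVP//B3LYP-D3(BJ)/def2-SVP in the gas phase.

What about the two bonds, one against the other? Take each on its own. C3-C1 is half changed at 58% of the stretch of the path in which the bonds change, and C3-N7 is half changed at 51% of that stretch.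

And the number of stages? The path has a single stage.

One more stop remains, on the side of the saddle point towards the nitrile. Look again at C3 and the same two contacts. 98% into the stretch of the path in which the bonds change, the electronic energy at B3LYP-D3(BJ)/def2-SVP in the gas phase stands at 17.9 kcal/mol above the minimum at the reactant end of the path; C3-C1 is 1.54 Å long (bond order 0.97), C3-N7 is 2.26 Å long (0.06). At 98% of that stretch the path is not yet at its end: the energy there lies 38.0 kcal/mol above the minimum at the product end of the path. For the step as a whole, the calculation finds a reaction energy of -20.1 kcal/mol in electronic energy between the minima at the two ends of the path at B3LYP-D3(BJ)/def2-SVP in the gas phase.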